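The question is what barrier this step has, where it stands among steps of its own kind, and what allowance that gives for a next step of that kind. In `[H]/N=[C:8](\N=[C-:7]\C)[N+:2](N)(N)[CH3:6]>>[H]/N=[C:8](\N=[C:7](C)[CH3:6])[N:2](N)N`, the methyl group C6 sits on N2 beside two amino groups, and a second methyl group sits on C7. The steps of one class all share one pattern of changing bonds between the same elements; in this step a carbon-carbon bond forms and a carbon-nitrogen bond breaks; the members are steps that start from one molecule, taken from a public data set and computed anew. Membership goes by the changing bonds and by which of them share an atom, not by what else the molecule bears; the largest member has 10 non-hydrogen atoms. The reactant is one overall neutral open-chain molecule of nine non-hydrogen atoms, four carbons and five nitrogens, and it bears two opposite formal charges. N2 is the positively charged nitrogen, with four bonds: to C6, to C8 and to the two amino nitrogens. C7 is the negatively charged carbon, with two neighbours only: its methyl carbon and a nitrogen joined to it by a double bond. That nitrogen links C7 to C8, and C8 also bears N2 and a double bond to a nitrogen carrying one hydrogen. Along the chain, three atoms lie between C6 and C7: N2, C8 and the nitrogen on C7. The C6-N2 bond breaks and the C6-C7 bond forms, so the methyl group passes from nitrogen to carbon. In the product both formal charges are gone: C7 bears two methyl groups, and N2 bears C8 and its two amino groups. The geometries come from B3LYP-D3(BJ)/def2-SVP; the barriers, electronic energies in the gas phase, count from the minimum at the reactant end of the path. At B3LYP-D3(BJ)/def2-SVP this step's barrier is 35.7 kcal/mol, at ωB97M-V/def2-TZVP 39.9 kcal/mol: a move by +4.2 kcal/mol. The class's own record, 155 steps computed alike: a median move of +0.3 kcal/mol, eight of ten from -5.1 kcal/mol to +6.3 kcal/mol: this step lies inside that span. A small median move, +0.3 kcal/mol: the allowance is what to mind; take the barrier at B3LYP-D3(BJ)/def2-SVP of a next step computed alike and add the median of its class; the barrier at ωB97M-V/def2-TZVP should lie within 6.0 kcal/mol of that: of the steps counted, eight of ten or more bear that out. Left as it stands, this step's 35.7 kcal/mol at B3LYP-D3(BJ)/def2-SVP lies 4.2 kcal/mol from its barrier at ωB97M-V/def2-TZVP; once the median is added the distance is 3.9 kcal/mol (the sum: 36.0 kcal/mol): within the allowance. This step belongs to the 155 steps counted.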